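I start with what is drawn. One partner is `CC(=O)[C:4]#[N+:5][O-:1]`. Its reacting end is a chain of three atoms, C4, N5 and O1. C4 carries an acetyl group. N5 bears a formal positive charge, O1 a formal negative one. The other partner is `C/[CH:8]=[CH:6]\CO`. Its double bond joins C8 and C6. C8 carries a methyl group. C6 carries a hydroxymethyl group. Both alkene carbons also hold one hydrogen each.

Now the product, `CC(=O)[C:4]1=[N:5][O:1][C@@H:6](CO)[C@H:8]1C`. It contains a ring of five atoms. I trace that ring: C4, N5, O1, C6, C8, and back to C4. Two bonds are new. C4-C8 forms. O1-C6 forms. The triple bond C4-N5 drops to a double bond. The double bond C8-C6 drops to a single bond. The formal charges on N5 and O1 are gone. The acetyl group still sits on C4, the methyl group on C8, the hydroxymethyl group on C6. Both C6 and C8 are stereocentres in the product.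

So my questions are these. Do the two new bonds close in the same stretch of the path, or does one of them run ahead? Where on the path does the energy peak? How high is the peak?

I need conventions before I read anything. On energies, the level is B3LYP-D3(BJ)/def2-SVP in the gas phase and the energies are given in electronic energy, unless something else is named; a barrier is counted from the complex of the two partners. On bonding, by bond order is meant the Wiberg bond order in the IAO basis.

I walk the path from the reactant end. I watch the two gaps between the partners, the carbon-carbon one and the oxygen-carbon one. Near the start of the stretch, at 1% of the stretch of the path in which the bonds change the electronic energy at B3LYP-D3(BJ)/def2-SVP in the gas phase is 7.5 kcal/mol above the complex of the two partners, with C4-C8 at 2.52 Å (bond order 0.07), O1-C6 at 2.90 Å (0.03).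

Next question: where is the top? According to the calculation, the transition state lies at 24% of the stretch of the path in which the bonds change. I want the same two gaps there. The computed structure shows that at 24% of the stretch of the path in which the bonds change the electronic energy at B3LYP-D3(BJ)/def2-SVP in the gas phase is 11.3 kcal/mol above the complex of the two partners, with C4-C8 at 2.19 Å (bond order 0.27), O1-C6 at 2.67 Å (0.14). So the climb comes out as a barrier of 11.3 kcal/mol in electronic energy above the complex of the two partners at B3LYP-D3(BJ)/def2-SVP in the gas phase. A single-point energy on the same geometry yields a barrier of 15.0 kcal/mol in electronic energy above the complex of the two partners at ωB97M-V/def2-TZVP//B3LYP-D3(BJ)/def2-SVP in the gas phase.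

I move past the top. I keep my eye on the same two contacts, and on the energy beside them. Further on, at 48% of the stretch of the path in which the bonds change the electronic energy at B3LYP-D3(BJ)/def2-SVP in the gas phase is 3.7 kcal/mol above the complex of the two partners, with C4-C8 at 1.83 Å (bond order 0.67), O1-C6 at 2.43 Å (0.34).

That leaves the question of sequence. I ask where each new bond passes the midpoint of its own change. For the carbon-carbon bond, C4-C8 reaches half of its change at 38% of the stretch of the path in which the bonds change. For the oxygen-carbon bond, O1-C6 reaches half of its change at 60% of that stretch. As for the sequence as a whole, along the path O1-C6 lags behind C4-C8.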